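Student: How close can one come to the barrier and the transition-state geometry of this hydrogen shift from the drawn structures alone?

Let us begin with what the forecaster could see, and what not. It had the reactant `FC(F)[CH2:7]/[CH:8]=[CH:3]\[CH:1]=[CH2:5]` and the product `FC(F)/[CH:7]=[CH:8]\[CH:3]=[CH:1]/[CH3:5]`, the list of bonds that change, the level of theory and the medium. It had no energy, no length and no bond order from the calculation.

The drawings themselves say this. H7 sits on C7, the saturated carbon that carries the difluoromethyl group. In the product the former H7 sits on C5, the methylene end of the diene. H7-C7 breaks and H7-C5 forms. Along the chain, C7-C8 rises to a double bond and C8-C3 drops to a single bond. C3-C1 rises to a double bond and C1-C5 drops to a single bond. The diene of the product has a methyl group at one end and the difluoromethyl group at the other.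

Now the reasoning. The forecaster pictured the hydrogen shared between the two end carbons of the chain, bridging them in a cyclic arrangement. It reasoned that the climb would be costly because both partial bonds to the hydrogen would be stretched at the top. The forecaster thought that the difluoromethyl group would change the barrier hardly at all, since it stands outside the array of electrons that shifts. The forecaster assumed that the product would be the more stable side, because a terminal double bond becomes an internal one. From this it expected the bond to C7 to be the shorter of the two partial bonds at the top. The forecaster judged that this asymmetry would leave the transition state central all the same.

Then the calculation, starting with the geometry. At the start, the bond to be given up appears as H7-C7 measuring 1.10 Å at the reactant end of the path. The optimised saddle point shows H7-C7 measuring 1.44 Å at the transition state. For this breaking bond, the forecast of 1.38 Å for H7-C7 is 0.06 Å shorter than the calculated value and counts as a hit. The new bond appears there as H7-C5 measuring 1.41 Å. The forecast of 1.46 Å for H7-C5 is 0.05 Å longer than the calculated value and counts as a hit.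

The next question is how far each bond has come, and a word on definitions belongs here: the charges are IAO charges and the bond orders are of Wiberg's kind, in the IAO basis, at B3LYP-D3(BJ)/def2-SVP. The hydrogen is tied to its two carbons by H7-C7 with a bond order of 0.44 at the transition state and H7-C5 with a bond order of 0.48. In the carbon chain one finds C7-C8 with a bond order of 1.35 and C1-C5 with a bond order of 1.38. The two inner bonds come out as C8-C3 with a bond order of 1.46 and C3-C1 with a bond order of 1.46. As a measure of progress, on average the two forming and breaking bonds stand at 51% of their change in bond order. Regarding the place of the saddle point along the way, the blind forecast that the transition state would be central holds: the saddle point is central.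

What remains is the height of the climb. A convention comes with it: energies are given in electronic energy with zero-point energy at ωB97M-V/def2-TZVP//B3LYP-D3(BJ)/def2-SVP in the gas phase, unless something else is named, and a barrier is counted from the reactant at its lowest located minimum. The two sides of the reaction are separated by a reaction energy of 1.1 kcal/mol in electronic energy with zero-point energy between the separate, relaxed molecules of the two sides at ωB97M-V/def2-TZVP//B3LYP-D3(BJ)/def2-SVP in the gas phase. Over the saddle point the molecule meets a barrier in electronic energy with zero-point energy above the reactant at its lowest located minimum at ωB97M-V/def2-TZVP//B3LYP-D3(BJ)/def2-SVP in the gas phase that comes to 37.9 kcal/mol. On that height, the blind forecast of 34.0 kcal/mol for the barrier in electronic energy with zero-point energy above the reactant at its lowest located minimum at ωB97M-V/def2-TZVP//B3LYP-D3(BJ)/def2-SVP in the gas phase lies 3.9 kcal/mol under the calculated value.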